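Reacting atoms as drawn in `O=[C:1]1C[C:5](O)=[CH:2][O:6]1>>O=[C:1]1C[C@:5]1(O)[CH:2]=[O:6]`: C1 is the carbonyl carbon of a cyclic ester, bearing the carbonyl oxygen and joined to the ring methylene and to O6; C5 bears the hydroxyl group and joins the same methylene; C2 bears one hydrogen and is bonded to C5 and O6. A carbon-carbon bond forms, a carbon-oxygen bond breaks, a carbon-oxygen single bond becomes a double bond and a carbon-carbon double bond becomes a single bond: this pattern the step shares with the other members of its class, steps that start from one molecule, all from a public data set, all recomputed alike. In the steps of one class the same bonds change and the same ones share an atom; the members have at most 10 non-hydrogen atoms. The reactant is a five-membered ring of C1, the methylene carbon, C5, C2 and O6. O6 is the ring oxygen, bonded to C1 on one side and to C2 on the other. The carbon-carbon double bond in the ring is C5-C2, with the hydroxyl group at C5 and O6 at C2. C1-C5 forms, joining the carbonyl carbon to the hydroxyl-bearing carbon across the methylene. C1-O6 breaks, and the ester opens. C2-O6 rises to a double bond, and C5-C2 drops to a single bond. At the saddle point the reacting atoms form a ring of four atoms: C1, C5, C2 and O6. The product is a cyclopropanone: the new three-membered ring holds the ketone carbon C1, the methylene carbon and C5, and C5 now bears the hydroxyl group and a formyl group made of C2 and O6. The geometries come from B3LYP-D3(BJ)/def2-SVP; the barriers, electronic energies in the gas phase, count from the minimum at the reactant end of the path. -0.2 kcal/mol: by so much this step's barrier moves from B3LYP/def2-SVP, 56.7 kcal/mol, to B3LYP-D3(BJ)/def2-SVP, 56.5 kcal/mol. That move has a median of -0.6 kcal/mol in its class (82 steps computed alike) and runs from -1.8 kcal/mol to -0.1 kcal/mol in eight of ten: this step lies inside that span. The class's median move, -0.6 kcal/mol, is smaller than the allowance, so it is the allowance that counts; take the barrier at B3LYP/def2-SVP of a next step computed alike and add the median of its class; the barrier at B3LYP-D3(BJ)/def2-SVP should lie within 1.2 kcal/mol of that: the sum lay that near in eight of ten or more of the steps counted. Taken as it is, this step's barrier at B3LYP/def2-SVP misses the one at B3LYP-D3(BJ)/def2-SVP by 0.2 kcal/mol; with the median added it reads 56.1 kcal/mol and misses by 0.4 kcal/mol: within the allowance; for this one step adding the median widens the miss. This step belongs to the 82 steps counted.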